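What sits at the reacting atoms of `CC[N+:5](=[CH2:1])[O-:6].C[N:7]=[CH2:3]>>CC[N:5]1[CH2:1][CH2:3][N:7](C)[O:6]1`? An ethyl group stands on N5 and a methyl group on N7, while C1 and C3 are methylene ends.

As drawn, from left to right, this step is a 1,3-dipolar cycloaddition of a nitrone to an imine. This way round is one of two ways in which these two partners could add; calculation alone does not settle which way such partners take in an experiment.

What is each molecule? The nitrone `CC[N+:5](=[CH2:1])[O-:6]` has a double bond between C1 and N5, a formal positive charge on N5, and a formal negative charge on O6, the oxygen bonded to N5. The imine `C[N:7]=[CH2:3]` has its double bond between C3 and N7.

What is the product? `CC[N:5]1[CH2:1][CH2:3][N:7](C)[O:6]1` is a ring of five atoms, N5, C1, C3, N7 and O6 in that order, and N5 and O6 are neutral in it.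

Which bonds change? C1-C3 forms between the two methylene ends, and O6-N7 forms between the nitrone oxygen and the imine nitrogen. C1-N5 drops to a single bond, and C3-N7 drops to a single bond.

No structure was relaxed in a solvent model: each such model acts on the gas-phase geometries as they are; the barriers told here are electronic energies, all at B3LYP-D3(BJ)/def2-SVP; every barrier is taken from the separated molecules. The path computed for this step runs through the endo saddle point, though the exo one is lower in energy. This step has a barrier of 18.6 kcal/mol in the gas phase and one of 19.0 kcal/mol in a conductor-like polarizable continuum model of acetonitrile; the shift with the change of medium is +0.4 kcal/mol. Among the steps counted for the class, 63 in all, the median of the shifts is +3.7 kcal/mol, and +2.4 kcal/mol to +4.8 kcal/mol is the span of eight in ten; this step does not belong to those counted and lies below that span; most steps with a note of their own were left out of such counts, and so was this one. With a further step of the class in view, to get the barrier in the conductor-like model of acetonitrile, add 3.7 kcal/mol to the one in the gas phase, the margin being 1.3 kcal/mol, the span's greatest distance from the median; the margin is as wide as the shift scatters in the class and says nothing of a model's accuracy. Worked through for this step, 18.6 kcal/mol plus 3.7 kcal/mol equals 22.3 kcal/mol, while the conductor-like model of acetonitrile gives 19.0 kcal/mol, so that 3.3 kcal/mol lies between the two, outside the margin; had nothing been added, only 0.4 kcal/mol would lie between the two: this step is served better without the rule.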